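Question: which bonds change in `FC(F)c1cccc[c:4]1[N+:7]#[C-:1]>>FC(F)c1cccc[c:4]1[C:1]#[N:7]`, and what barrier does this step carry?

C4-C1 forms and C4-N7 breaks, and these two make up the whole list of bonds that change. C4 is a carbon of a six-membered benzene ring. In the reactant it carries the isocyano group through N7, so the connection runs from the ring carbon to nitrogen and on to the terminal carbon C1. N7 bears a formal positive charge and C1 a formal negative charge, and a triple bond joins the two atoms. In the product C4 carries the cyano group through C1, and N7 is now the terminal atom. The formal charges are gone from the drawing, and the triple bond between the two atoms is drawn on both sides of the arrow. Read as a drawing, the group keeps both its atoms and its triple bond and changes the end by which it is attached to the ring.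

One molecule goes in and one comes out, with the same atoms in each, so this is an isomerisation: nothing is added and nothing leaves. C4 keeps its two ring neighbours. One of these neighbours bears the difluoromethyl group, with its one hydrogen and two fluorine atoms, and this group is drawn unchanged in reactant and product. The other four ring carbons each carry a hydrogen, on both sides of the arrow as well. The question of the barrier therefore comes down to one exchange at one ring carbon: C4-N7 breaks and C4-C1 forms in the same step. How high the saddle point between these two structures lies is a matter for the calculation.

Each number in a solvent rests on single points at the gas-phase geometries, in electronic energy at B3LYP-D3(BJ)/def2-SVP, and is set against the gas phase; the barrier is counted from the minimum at the reactant end of the path; up to 0.5 kcal/mol counts as about the same. The calculation finds a barrier of 41.8 kcal/mol in the gas phase for this step. In the conductor-like model acetonitrile raises the barrier by 0.5 kcal/mol and toluene raises it by 0.3 kcal/mol: both count as about the same as in the gas phase. In SMD acetonitrile lowers the barrier by 0.1 kcal/mol and toluene lowers it by 0.1 kcal/mol: both count as about the same as in the gas phase. Between the conductor-like model and SMD the barrier differs most for acetonitrile: by 0.6 kcal/mol, SMD's being the lower. The charges are IAO charges. The labelled atoms are the ring carbon C4, the group's nitrogen N7 and its terminal carbon C1, and at them C4-C1 forms and C4-N7 breaks. The labelled atoms bear about as much charge, whatever its sign, at the transition state as at the reactant end of the path. Take 100 steps computed alike whose labelled atoms bear about as much charge, signs aside, at the transition state: acetonitrile in the conductor-like model lowers the barrier in 51 of them, leaves it about the same in 33 and raises it in 16; this step is among the 33 with about the same barrier; in SMD acetonitrile leaves this step's barrier about the same.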